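What has to happen to the bonds in `C[N-:1][N+:5]#[C:2]C(F)(F)F.C1CC1[C:7]#[CH:6]>>C[n:1]1[n:5][c:2](C(F)(F)F)[cH:6][c:7]1C1CC1`, and how high is the barrier of this step?

Two bonds have to be made, C2-C6 and N1-C7. Every atom keeps the neighbours it has in the reactants, and these two new bonds are added to them.

Start with the chain on the left of the drawing. N1 carries the methyl group and the formal negative charge, N5 carries the formal positive charge, and C2 carries the trifluoromethyl group. As drawn, N1 is joined to N5 by a single bond, and N5 is joined to C2 by a triple bond. This molecule offers three atoms in a row, with N1 and C2 as its two ends. The other molecule offers two atoms, C6 and C7, joined by a triple bond as drawn. C6 is the terminal carbon with its hydrogen, and C7 carries the cyclopropyl group.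

Now join the ends: C2 goes to C6 and N1 goes to C7, so the three atoms and the two close a five-membered ring in the product. Look at where the groups end up. N1 keeps its methyl group and stands next to C7 with the cyclopropyl group. C2 keeps its trifluoromethyl group and stands between N5 and C6, and C6 keeps its hydrogen. The product as drawn bears no formal charges. The three-membered ring of the cyclopropyl group takes no part, as none of its bonds is among those that change.

All of this is one step, and at its saddle point the reacting atoms form a ring of five atoms. Now the height of that saddle point.

Each number in a solvent rests on single points at the gas-phase geometries, in electronic energy at B3LYP-D3(BJ)/def2-SVP, and is set against the gas phase; the barrier is counted from the complex of the two partners; up to 0.5 kcal/mol counts as about the same. The calculation finds a barrier of 11.2 kcal/mol in the gas phase. In the conductor-like model acetonitrile raises the barrier by 0.6 kcal/mol and toluene raises it by 0.3 kcal/mol: the second counts as about the same as in the gas phase. C2-C6 and N1-C7 are the bonds being made at that one saddle point. In SMD acetonitrile raises the barrier by 0.8 kcal/mol and toluene raises it by 0.5 kcal/mol: the second counts as about the same as in the gas phase. For each solvent the two continuum models, the conductor-like one and SMD, give barriers within 0.5 kcal/mol of each other. N1 and N5 are the two atoms that carry formal charges as drawn. By charge is meant the IAO charge. The labelled atoms are N1, N5 and C2 of the three-atom chain and C6 and C7 of the other molecule; at them C2-C6 and N1-C7 form, and N5-N1, C2-N5 and C6-C7 are the bonds whose order changes. Signs aside, the labelled atoms bear 0.20 e less charge at the transition state than at the reactant end of the path. Take 100 steps computed alike whose labelled atoms bear over 0.10 e less charge, signs aside, at the transition state: acetonitrile in the conductor-like model lowers the barrier in 31 of them, leaves it about the same in 36 and raises it in 33; this step is among the 33 with the higher barrier; in SMD acetonitrile raises this step's barrier.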